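`C[N+:7](C)([O-:2])[CH2:9][CH2:8]C#N`

The bonds to account for are H8-O2, H8-C8 and C9-N7, with their non-hydrogen atoms labelled on the reaction as drawn: `C[N+:7](C)([O-:2])[CH2:9][CH2:8]C#N>>C[N:7](C)[OH:2].N#C[CH:8]=[CH2:9]`. The step drawn here, read from left to right, is a Cope elimination. The left side is one molecule, an amine oxide. N7 carries a positive formal charge and two methyl groups, and O2, attached to it, carries a negative formal charge. The remaining group on N7 is a short chain: C9 is a methylene carbon bonded to N7, and C8 next to it bears the cyano group and H8. The right side is two separate molecules. One is dimethylhydroxylamine, a neutral molecule with O2 as a hydroxyl oxygen on N7. The other is acrylonitrile, whose vinyl carbons are C8 and C9, with the cyano group on C8 and a methylene end at C9. On the product side H8-O2 is the new bond. H8-C8 and C9-N7 are gone. C8-C9 rises to a double bond. Both formal charges of the amine oxide are gone as well. In this class one molecule becomes two; each reaction energy is the difference between the separate, relaxed molecules of the two sides: what the product side has, less what the reactant side has; geometries, harmonic frequencies and energies are all computed at B3LYP-D3(BJ)/def2-SVP in the gas phase. This step's reaction energy is 7.3 kcal/mol in electronic energy and 3.5 kcal/mol with zero-point energy: a correction of -3.8 kcal/mol. The correction is a change in zero-point energy, the energy that every vibration keeps even at absolute zero: two molecules made from one have fewer vibrations together than the one had. Whatever the class, over 8,144 computed steps in which one molecule becomes two, the largest with 24 non-hydrogen atoms, the middle one of the corrections is -3.8 kcal/mol; four in five stay between -5.0 kcal/mol and -2.4 kcal/mol; for a step whose class is not counted, that gives: electronic reaction energy less 3.8 kcal/mol, margin 1.4 kcal/mol. In this class by itself 66 steps are counted: a median correction of -4.0 kcal/mol, with four in five from -4.3 kcal/mol to -3.6 kcal/mol; the step told here stands inside that range. The reaction energy with zero-point energy of a further step of this class is estimated by its electronic reaction energy less 4.0 kcal/mol, the margin being 0.4 kcal/mol, that range's farthest reach from its median; it is the correction's spread that the margin measures: how accurate the reaction energy is at this level is another matter. On this step the rule by the count of molecules gives 3.5 kcal/mol, which is the computed value to the tenth. By the class's median, 7.3 kcal/mol less 4.0 kcal/mol, the estimate for this step is 3.3 kcal/mol: a gap of 0.2 kcal/mol to the computed 3.5 kcal/mol, inside the class's margin of 0.4 kcal/mol; here the coarser rule comes nearer.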